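`[N-:4]=[N+:6]=[O:1].C[C:9]#[C:5]c1ccc(F)cc1`

O1-C5 and N4-C9 have to be made, and O1-N6 has to give up its double bond, as this drawing of the reaction has it: `[N-:4]=[N+:6]=[O:1].C[C:9]#[C:5]c1ccc(F)cc1>>C[c:9]1[n:4][n:6][o:1][c:5]1-c1ccc(F)cc1`. As drawn, from left to right, this step is a 1,3-dipolar cycloaddition of nitrous oxide to an alkyne. On the left stands nitrous oxide, a chain of three atoms drawn in the sequence N4, N6, O1 with double bonds along it, a negative formal charge on the terminal nitrogen N4 and a positive formal charge on the central nitrogen N6. Beside it stands an alkyne with the triple bond C5-C9, where C9 carries a methyl group and C5 carries a para-fluorophenyl ring. On the right stands one neutral molecule built around a five-membered ring of C9, N4, N6, O1 and C5. In that ring, the oxygen end of nitrous oxide is tied to C5, the carbon bearing the para-fluorophenyl ring. The nitrogen end is tied to C9, the carbon bearing the methyl group. O1 has N6 and C5 as its two neighbours. C5-C9 is drawn triple on the left and is a ring bond on the right. Both formal charges of the left side are gone. Reaction energies are differences between the separate, relaxed molecules of the two sides; all energies are electronic energies in the gas phase; the two levels differ in how the energy is computed, not in the structures: the geometries are those of B3LYP-D3(BJ)/def2-SVP. The reaction energy of this step is -43.8 kcal/mol at B3LYP-D3(BJ)/def2-SVP, -38.0 kcal/mol at B3LYP-D3(BJ)/def2-TZVP: the reaction energy shifts by +5.8 kcal/mol. In this class, with 119 steps counted, shifts run from +5.3 kcal/mol to +6.3 kcal/mol in eight cases of ten, with a median of +5.8 kcal/mol; among those counted, this step lies inside that span. On a further step of the class, its reaction energy at B3LYP-D3(BJ)/def2-SVP plus 5.8 kcal/mol stands for the one at B3LYP-D3(BJ)/def2-TZVP; 0.5 kcal/mol is the margin (how far that span reaches from its median); the margin is on the shift between the two levels alone, not on how accurate either level is. Worked on this step, -43.8 kcal/mol plus 5.8 kcal/mol makes -38.0 kcal/mol: the value at B3LYP-D3(BJ)/def2-TZVP, to the tenth; the rule aside, 5.8 kcal/mol separates the value at B3LYP-D3(BJ)/def2-SVP from the value at B3LYP-D3(BJ)/def2-TZVP.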